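A methylene group next to an ester and a furan ring on an alkyne carbon are what sit beside the reacting atoms in `COC(=O)C[C:8]#[N+:6][S-:1].c1cc([C:4]#[CH:7])co1>>COC(=O)C[c:8]1[n:6][s:1][cH:7][c:4]1-c1ccoc1`. As drawn, from left to right, this step is a 1,3-dipolar cycloaddition of a nitrile sulfide to an alkyne.

On the left stands `COC(=O)C[C:8]#[N+:6][S-:1]`, a methyl ester whose methylene carbon carries the nitrile sulfide unit. The reacting atoms of that unit run C8, N6, S1. C8 bears the methylene group and no hydrogen, and the methylene in turn joins the ester carbonyl carbon, which carries a methoxy group. N6 is drawn with a formal plus charge and a triple bond to C8. S1 is the end of the chain, with a formal minus charge and nothing attached beyond N6. The partner, `[CH:7]#[C:4]c1ccoc1`, is a terminal alkyne. Its inner carbon, C4, bears the furan ring, attached through a ring carbon that does not touch the ring oxygen. Its outer carbon, C7, bears one hydrogen.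

Two bonds form, and they pair the ends of the two molecules in one particular way: C8-C4 joins the nitrile sulfide carbon to the furan-bearing alkyne carbon, and S1-C7 joins the sulfur to the hydrogen-bearing alkyne carbon. C8-N6 and C4-C7, drawn triple on the left, are ring bonds on the right. The product `COC(=O)C[c:8]1[n:6][s:1][cH:7][c:4]1-c1ccoc1` has a new five-membered ring of C8, N6, S1, C7 and C4, an isothiazole, with the nitrogen-sulfur link kept inside it. C8 now carries the ester arm, C4 the furan ring and C7 its hydrogen, and the formal charges are gone.

Geometries from B3LYP-D3(BJ)/def2-SVP; on them electronic energies in the gas phase, barriers from the separated molecules. This step's barrier reads 4.6 kcal/mol at B3LYP-D3(BJ)/def2-SVP and 9.0 kcal/mol at ωB97M-V/def2-TZVP, a move by +4.4 kcal/mol. In its class, 298 steps computed alike, the same change comes to +3.9 kcal/mol in the median and to between +3.2 kcal/mol and +5.3 kcal/mol in eight of ten: this step lies inside that span. For a next step of this class computed alike: add the class's median to the barrier at B3LYP-D3(BJ)/def2-SVP and allow for 1.4 kcal/mol: so near the sum came to the barrier at ωB97M-V/def2-TZVP in eight of ten or more of these steps. This step's own sum, 8.5 kcal/mol, misses its barrier at ωB97M-V/def2-TZVP by 0.5 kcal/mol: within the allowance.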